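`C=C/[CH:6]=[CH:5]\[CH:9]=[CH:4]/[CH2:1]C1CCC1>>C=C[CH2:6]/[CH:5]=[CH:9]\[CH:4]=[CH:1]\C1CCC1`

`C=C/[CH:6]=[CH:5]\[CH:9]=[CH:4]/[CH2:1]c1ccccn1>>C=C[CH2:6]/[CH:5]=[CH:9]\[CH:4]=[CH:1]\c1ccccn1`

The two reactions drawn here belong to one class: read from left to right, each is a [1,5]-sigmatropic hydrogen shift.

Notes to self: the single change between the cyclobutyl member and the 2-pyridyl member is the group on C1. The cyclobutyl member's group is a saturated ring of four carbons; the 2-pyridyl member's is a ring of five carbons and one nitrogen, attached through the carbon next to that nitrogen. The rest is drawn alike in both reactants: an open chain with a vinyl unit on C6, a double bond C5-C6, a single bond C9-C5, a double bond C4-C9, and a single bond C1-C4. C1 is a methylene carbon carrying H1 and the varied group. Both inner double bonds are drawn cis.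

In both reactions H1 travels from C1 to C6: H1-C6 forms and H1-C1 breaks. Along the chain, C1-C4 rises to a double bond, C4-C9 drops to a single bond, C9-C5 rises to a double bond and C5-C6 drops to a single bond. The varied group therefore sits directly on a reacting atom, the carbon that gives up H1.

Each product is again an open chain. C6 is now a methylene carbon between the vinyl unit and a conjugated pair of double bonds, with C9-C5 drawn cis and C1-C4 drawn trans, and the varied group stays on C1.

One set of geometries, from B3LYP-D3(BJ)/def2-SVP, serves both levels; either member's barrier starts from the reactant at its lowest located minimum; which barrier is the lower is said only for gaps over 1.0 kcal/mol; the kind of energy and the medium stay the same throughout: electronic energy, in the gas phase.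

The cyclobutyl member's barrier stands at 42.5 kcal/mol and the 2-pyridyl member's at 39.1 kcal/mol at B3LYP/def2-SVP: the 2-pyridyl member has the lower barrier, by 3.4 kcal/mol.

The barriers at B3LYP-D3(BJ)/def2-SVP are 39.7 kcal/mol for the cyclobutyl member and 36.6 kcal/mol for the 2-pyridyl member: the 2-pyridyl member has the lower barrier, by 3.1 kcal/mol.

The barriers move by -2.8 kcal/mol for the cyclobutyl member and by -2.5 kcal/mol for the 2-pyridyl member between B3LYP/def2-SVP and B3LYP-D3(BJ)/def2-SVP; the 2-pyridyl member's barrier less the cyclobutyl member's makes a gap of -3.4 kcal/mol before the change and of -3.1 kcal/mol after, a move of 0.3 kcal/mol.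

Among 243 counted pairs that 139 reactions of the class form, a barrier's move has a median size of 2.5 kcal/mol, a gap's move one of 0.3 kcal/mol, and eight of ten gaps move by no more than 0.8 kcal/mol; of the 113 pairs whose gap is called at B3LYP/def2-SVP, the order at B3LYP-D3(BJ)/def2-SVP is the same in 99, the reverse in 1 and too close to call in 13; this pair is among those counted.

As for a further pair of this class, take the gap at B3LYP/def2-SVP as the estimate of the gap at B3LYP-D3(BJ)/def2-SVP, usually to within 0.8 kcal/mol; a single barrier is another matter: its median move, 2.5 kcal/mol, is at least twice the gap's, 0.3 kcal/mol; what is counted is what the change of level does to a pair's gap, not the error of either level.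

For this pair the gap's move is 0.3 kcal/mol: within the 0.8 kcal/mol that covers eight cases of ten; the 2-pyridyl member has the lower barrier at B3LYP/def2-SVP and at B3LYP-D3(BJ)/def2-SVP alike: the order holds.

How often such an estimate holds was counted on some computed cases of the class; for further cases it may hold less often.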